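In `C1CC1[N+:9](=[CH2:6])[O-:2].c1coc([C:5]#[CH:4])c1>>c1coc([C:5]2=[CH:4][CH2:6][N:9](C3CC3)[O:2]2)c1` the bonds to make are C6-C4 and O2-C5. No bond has to break completely: C6-N9 drops to a single bond, and C4-C5, a triple bond on the left, is drawn double on the right.

Note to self, read the partners carefully. In `[CH2:6]=[N+:9]([O-:2])C1CC1`, N9 bears the formal positive charge, the cyclopropyl group and the double bond to C6, while O2 bears the formal negative charge. In `[CH:4]#[C:5]c1ccco1`, C4 is the terminal alkyne carbon with its hydrogen, and C5 carries the furan ring. So the C6 end of one partner joins C4, and O2 joins the furan-bearing C5. The product `[CH:4]1=[C:5](c2ccco2)[O:2][N:9](C2CC2)[CH2:6]1` has a five-membered ring made of O2, N9, C6, C4 and C5, with the cyclopropyl group still on N9 and the furan ring still on C5.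

The step drawn here, read from left to right, is a 1,3-dipolar cycloaddition of a nitrone to an alkyne. The saddle point has the reacting atoms in a ring of five atoms.

The saddle point and the minima on both sides were optimised at B3LYP-D3(BJ)/def2-SVP. Every other level here is a single point on those geometries. How high is the barrier at each level? How far apart do the levels put it? And what about the reaction energy?

The setting, unless another is named: electronic energy, B3LYP-D3(BJ)/def2-SVP, the gas phase, with a barrier measured from the separated molecules.

Shifts come next, one at a time. The first to look at is the dispersion term. At B3LYP-D3(BJ)/def2-SVP, in electronic energy, the D3(BJ) dispersion term lowers the barrier, counted from the separated molecules, by 6.3 kcal/mol. The other single point has another functional and another basis set. From B3LYP-D3(BJ)/def2-SVP to M06-2X/def2-TZVP//B3LYP-D3(BJ)/def2-SVP the barrier, counted from the separated molecules, rises by 7.9 kcal/mol; both barriers are in electronic energy in the gas phase.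

Now the barriers themselves, with the geometry's own level at the head of the list. Keeping the structures of the saddle point and of the minima on both sides as B3LYP-D3(BJ)/def2-SVP gave them, the barrier in electronic energy above the separated molecules in the gas phase is 6.6 kcal/mol at B3LYP-D3(BJ)/def2-SVP, 12.9 kcal/mol at B3LYP/def2-SVP and 14.5 kcal/mol at M06-2X/def2-TZVP.

Now the two sides as relaxed molecules, in the same order of levels. The geometry's own level puts the step at a reaction energy of -51.8 kcal/mol between the separate, relaxed molecules of the two sides, in electronic energy at B3LYP-D3(BJ)/def2-SVP in the gas phase. The first single point comes to a reaction energy of -46.5 kcal/mol between the separate, relaxed molecules of the two sides, in electronic energy at B3LYP/def2-SVP//B3LYP-D3(BJ)/def2-SVP in the gas phase. The second single point comes to a reaction energy of -50.6 kcal/mol between the separate, relaxed molecules of the two sides, in electronic energy at M06-2X/def2-TZVP//B3LYP-D3(BJ)/def2-SVP in the gas phase.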